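Let us start from what is drawn. In `C/[N+:2]([O-:7])=[CH:9]/c1ccc(F)cc1` the carbon C9 carries a para-fluorophenyl ring and one hydrogen, N2 carries a methyl group and the formal positive charge, and O7 carries the formal negative charge. The partner `[CH2:5]=[CH2:6]` has only hydrogens on C5 and C6. In the product `C[N:2]1[O:7][CH2:6][CH2:5][C@H:9]1c1ccc(F)cc1` the C9-C5 bond forms and the O7-C6 bond forms, so a five-membered ring closes.

What would one say with no computer at hand? The forecaster reasoned that an alkene without substituents would offer no electronic help to the barrier. It reasoned that the aryl group on C9 should stabilise the starting dipole by conjugation, and that part of this should be given up as C9 pyramidalises. The remote fluorine and the methyl group were expected to matter hardly at all. For the reaction energy the forecaster argued that two pi bonds would be traded for two sigma bonds in a ring expected to be relaxed, and that the lost aryl conjugation should take something back.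

Now we need a convention: barriers are counted from the separated molecules; unless something else is named they are given in electronic energy, in the gas phase, at M06-2X/def2-TZVP//B3LYP-D3(BJ)/def2-SVP. For this saddle point we write on the board a 16.2 kcal/mol barrier in electronic energy above the separated molecules at M06-2X/def2-TZVP//B3LYP-D3(BJ)/def2-SVP in the gas phase. On the height of the climb, the blind forecast of 15.5 kcal/mol for the barrier in electronic energy above the separated molecules at M06-2X/def2-TZVP//B3LYP-D3(BJ)/def2-SVP in the gas phase was 0.7 kcal/mol too low, which counts as a hit. The blind forecast of -30.0 kcal/mol for the reaction energy in electronic energy between the separate, relaxed molecules of the two sides at M06-2X/def2-TZVP//B3LYP-D3(BJ)/def2-SVP in the gas phase was 0.1 kcal/mol too high, which counts as a hit.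

Next we walk through the kinds of energy. With vibrations at rest included, going from electronic energy to electronic energy with zero-point energy at B3LYP-D3(BJ)/def2-SVP in the gas phase raises the barrier, counted from the separated molecules, by 1.9 kcal/mol. The enthalpy of activation is the heat content of the saddle point minus that of the starting molecules, thermal terms included. Here going from electronic energy to enthalpy at B3LYP-D3(BJ)/def2-SVP in the gas phase moves the barrier, counted from the separated molecules, by 0.8 kcal/mol, which counts as about the same. The free energy comes next, and the calculation gives a 29.7 kcal/mol barrier in free energy (low modes after Grimme, 1 atm) above the separated molecules at M06-2X/def2-TZVP//B3LYP-D3(BJ)/def2-SVP in the gas phase. Changing the standard state, we have a 27.8 kcal/mol barrier in free energy (low modes after Grimme, 1 M) above the separated molecules at M06-2X/def2-TZVP//B3LYP-D3(BJ)/def2-SVP in the gas phase.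

Then the levels: keeping the structures of the saddle point and of the minima on both sides as B3LYP-D3(BJ)/def2-SVP gave them, the barrier in electronic energy above the separated molecules in the gas phase is 11.2 kcal/mol at B3LYP-D3(BJ)/def2-SVP, 9.6 kcal/mol at PBE0-D3(BJ)/def2-SVP, 10.6 kcal/mol at ωB97M-V/def2-SVP and 16.2 kcal/mol at M06-2X/def2-TZVP. Against the geometry's own level, set against B3LYP-D3(BJ)/def2-SVP, PBE0-D3(BJ)/def2-SVP//B3LYP-D3(BJ)/def2-SVP lowers the barrier, counted from the separated molecules, by 1.6 kcal/mol, both in electronic energy in the gas phase. Likewise, set against B3LYP-D3(BJ)/def2-SVP, ωB97M-V/def2-SVP//B3LYP-D3(BJ)/def2-SVP moves the barrier, counted from the separated molecules, by 0.6 kcal/mol, which counts as about the same, both in electronic energy in the gas phase.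

The media close the tour. For one medium, going from the gas phase to a conductor-like polarizable continuum model of toluene at B3LYP-D3(BJ)/def2-SVP, in electronic energy, raises the barrier, counted from the separated molecules, by 1.4 kcal/mol. For the other, going from the gas phase to a conductor-like polarizable continuum model of acetonitrile at B3LYP-D3(BJ)/def2-SVP, in electronic energy, raises the barrier, counted from the separated molecules, by 2.6 kcal/mol.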